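The task is to follow the reaction `Cl[C:1]#[N+:5][O-:7].N#CC[N:6]=[CH2:8]>>N#CC[N:6]1[C:1](Cl)=[N:5][O:7][CH2:8]1` from left to right and to say where its transition state lies and how high its barrier is.

The ring in which the bonds change has five atoms: C1, N5, O7, C8 and N6. Three of them come from one molecule and two from the other. In `Cl[C:1]#[N+:5][O-:7]` the carbon C1 carries the chlorine and a triple bond to N5; N5 bears a positive formal charge and O7 a negative one. In `N#CC[N:6]=[CH2:8]` N6 is double-bonded to the methylene end C8, and its other substituent is a methylene group that bears the cyano group. As drawn, from left to right, this step is a 1,3-dipolar cycloaddition of a nitrile oxide to an imine.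

Two bonds form. C1-N6 joins the chlorine-bearing carbon to the imine nitrogen, and O7-C8 joins the oxygen to the methylene end. On the right stands `N#CC[N:6]1[C:1](Cl)=[N:5][O:7][CH2:8]1`, whose ring reads N6, C1, N5, O7, C8 and back to N6. The chlorine remains on C1, and the cyano group lies outside the ring, on its methylene group at N6. C1-N5 is drawn triple on the left and double on the right, N6-C8 drops to a single bond, and the formal charges on N5 and O7 are gone.

What is open can now be put as questions, and the path answers them from the reactant end onward. The level is B3LYP-D3(BJ)/def2-SVP in the gas phase and the energies are given in electronic energy, unless something else is named; a barrier is counted from the complex of the two partners. Bond orders are Wiberg bond orders in the IAO basis.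

Where on the path does the transition state lie? The transition state lies at 27% of the stretch of the path in which the bonds change.

What do C1-N6 and O7-C8 look like at the top of the climb? At 26% of the stretch of the path in which the bonds change the electronic energy at B3LYP-D3(BJ)/def2-SVP in the gas phase is 10.7 kcal/mol above the complex of the two partners, with C1-N6 at 2.12 Å (bond order 0.26), O7-C8 at 2.39 Å (0.18).

How high is the barrier? The calculation gives a barrier of 10.7 kcal/mol in electronic energy above the complex of the two partners at B3LYP-D3(BJ)/def2-SVP in the gas phase, and beside it stands a barrier of 13.1 kcal/mol in electronic energy above the complex of the two partners at ωB97M-V/def2-TZVP//B3LYP-D3(BJ)/def2-SVP in the gas phase.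

How far have the bond changes come at the transition state? Judged by how far the bond changes have come at the transition state, 22% on average (under 40% early, over 60% late), the transition state is early; the per cent of the stretch says where it lies on the way, which is another measure.

The path has a single stage.

Which lengths and bond orders do C1-N6 and O7-C8 reach toward the close of the stretch in which the bonds change? At 98% of the stretch of the path in which the bonds change the electronic energy at B3LYP-D3(BJ)/def2-SVP in the gas phase is 36.7 kcal/mol below the complex of the two partners, with C1-N6 at 1.43 Å (bond order 1.03), O7-C8 at 1.48 Å (0.90).

The point at 98% of that stretch is not the path's end: its energy stands 5.0 kcal/mol above the minimum at the product end of the path. For this step the calculation finds a reaction energy in electronic energy between the minima at the two ends of the path at B3LYP-D3(BJ)/def2-SVP in the gas phase that comes to -41.7 kcal/mol.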